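On the board we have an open chain: a carbodiimide whose substituted nitrogen is joined through a methylene group to a cis alkene, and the far alkene carbon bears an amino group. Here is the step with its labels: `N=[C:6]=[N:2]C/[CH:7]=[CH:3]\N>>[H]/N=[C:6]1/[N:2]2C[CH:7]2[CH:3]1N`. Two bonds form, C3-C6 and C7-N2, and the product as drawn is a bicycle in which a three-membered ring and a four-membered ring share one edge.

In e, and in the order reactant end of the path, transition state, product end, the labelled atoms bear these IAO charges, at B3LYP-D3(BJ)/def2-SVP: C3 -0.01, -0.06, -0.05; C7 -0.26, -0.04, -0.04; N2 -0.31, -0.33, -0.30; C6 0.33, 0.26, 0.23.

C7 is the alkene carbon next to the methylene group, and in the product it sits in the aziridine ring beside N2. In the calculation, the largest shift toward positive charge among the labelled atoms on the way to the transition state is C7's: 0.22 e. Most of the shift in charge on the labelled atoms is done by the transition state.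

Once more in the order reactant end of the path, transition state, product end, the bonds that change have these Wiberg orders (IAO basis, at B3LYP-D3(BJ)/def2-SVP): C3-C6 0.00, 0.65, 0.92; C7-N2 0.01, 0.32, 0.92; C3-C7 1.77, 1.18, 0.98; N2-C6 1.95, 1.39, 1.00.

C3 is the alkene carbon that bears the amino group, and C6 is the central carbon of the carbodiimide, with the terminal imine nitrogen still attached to it in the product. N2 is the carbodiimide nitrogen that holds the methylene group, so the bond from C7 to it closes the small ring. For these two new bonds the computed orders say that at the transition state C3-C6, which forms, has gone through 70% of its change in bond order, the most among the bonds that form or break, and C7-N2, which forms, through 34%, the least.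

Two of the changing bonds end at C7, the one to its alkene partner C3 and the one to N2. Added up over the changing bonds that end at one atom, the Wiberg orders at the reactant end of the path, at the transition state and at the product end come to: C7 (C7-N2 and C3-C7): 1.78, 1.50, 1.90, lowest at the transition state.

For the four reacting atoms C3, C6, N2 and C7, passing through their ring at the transition state, the calculation gives a 64.4 kcal/mol barrier in electronic energy above the minimum at the reactant end of the path at ωB97M-V/def2-TZVP//B3LYP-D3(BJ)/def2-SVP in the gas phase.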